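The forecaster thought at once of an intramolecular migration of the formyl group. In `C[CH:4]([CH:5]=O)[C:1](N)=[O:9]` the formyl carbon C5 hangs on C4, and C4 is joined to the amide carbon C1, which carries the nitrogen and the oxygen O9. In `C/[CH:4]=[C:1](\N)[O:9][CH:5]=O` the same formyl carbon is attached to O9. The labelled equation is `C[CH:4]([CH:5]=O)[C:1](N)=[O:9]>>C/[CH:4]=[C:1](\N)[O:9][CH:5]=O`. As drawn, C5-O9 forms and C4-C5 breaks. C4-C1 rises to a double bond, and C1-O9 drops to a single bond. The four reacting atoms C4, C1, O9 and C5 close a ring of four atoms at the transition state.

The forecaster reasoned that a four-centre transfer of an acyl group from carbon to oxygen would lack a good orbital pathway. It reasoned that the tight ring would add to the cost. The forecaster judged that an electrophilic formyl carbon and a nucleophilic amide oxygen would help somewhat, and it thought that this help would leave the geometry unrescued. A high barrier was therefore expected. For the geometry, the forecaster pictured the migrating carbon roughly midway between its two partners. The breaking bond was expected to be stretched beyond its single-bond length, and the forming bond was expected to be still long but somewhat shorter than the breaking one. The forecaster argued that oxygen being smaller than carbon should produce that difference. The forecaster judged that the exchange of bonds would cost or return little energy, so it expected a transition state that was central.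

The geometry of the saddle point comes before the energies. The calculation gives lengths of 1.68 Å for C5-O9 and 2.11 Å for C4-C5 at the transition state. For reference, the optimised minima show C4-C5 at 1.53 Å at the reactant end of the path and C5-O9 at 1.34 Å at the product end of the path. A note on definitions is needed for the electronic description: bond orders are Wiberg bond orders in the IAO basis and charges are IAO charges, at B3LYP-D3(BJ)/def2-SVP. On that footing the calculation gives a bond order of 0.56 for C5-O9 at the transition state and a bond order of 0.39 for C4-C5. The two ring bonds that persist show a bond order of 1.24 for C4-C1 and a bond order of 1.22 for C1-O9. As a measure of overall progress, on average the two forming and breaking bonds stand at 55% of their change in bond order. As to the course of the path, the path has a single stage.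

The energies need a convention: what follows is electronic energy at M06-2X/def2-TZVP on geometries from B3LYP-D3(BJ)/def2-SVP in the gas phase wherever nothing else is named, with each barrier counted from the minimum at the reactant end of the path. The calculation gives a barrier of 53.5 kcal/mol in electronic energy above the minimum at the reactant end of the path at M06-2X/def2-TZVP//B3LYP-D3(BJ)/def2-SVP in the gas phase. The two minima are separated by a reaction energy of 15.1 kcal/mol in electronic energy between the minima at the two ends of the path at M06-2X/def2-TZVP//B3LYP-D3(BJ)/def2-SVP in the gas phase. At this level, the exchange of bonds costs more energy than the forecaster expected.

The verdicts can then be taken item by item. On the height of the saddle point, the blind forecast of 45.0 kcal/mol for the barrier in electronic energy above the minimum at the reactant end of the path at M06-2X/def2-TZVP//B3LYP-D3(BJ)/def2-SVP in the gas phase came out 8.5 kcal/mol too low. On the forming bond, the blind forecast of 1.95 Å for C5-O9 at the transition state came out 0.27 Å too long. On the breaking bond, the forecast of 2.10 Å for C4-C5 came out 0.01 Å too short, which counts as a hit. On the position along the path, the blind forecast that the transition state would be central holds: this is a central transition state.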